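The bonds to make and break in `C1COC([C:2]2=[CH:1][CH2:7]C[CH2:3]2)O1>>C1COC([C:2]2=[CH:3]C[CH:7]=[CH:1]2)O1.[H][H]`: H3-H7 forms, H3-C3 breaks, C7-H7 breaks. As drawn, from left to right, this step is a loss of dihydrogen from a five-membered ring (a 1,4-elimination across the ring).

Note to self, start with the connectivity. The reactant `[CH:1]1=[C:2](C2OCCO2)[CH2:3]C[CH2:7]1` is a cyclopentene. Walking round its carbocycle: C2, C1, C7, an unlabelled methylene carbon, C3, and back to C2. The drawn double bond lies between C2 and C1. C2 carries the one substituent, a dioxolane ring joined through its acetal carbon, the carbon between the two oxygens. The other two atoms of that ring are methylene carbons, and the dioxolane takes part in none of the bond changes. C1 bears one hydrogen. C7, the ring neighbour of C1, is a methylene carbon bearing H7 and a second hydrogen. C3, the ring neighbour of C2, is a methylene carbon too, bearing H3 and a second hydrogen. Watch the labels here: H3 and H7 stand on the two ring carbons bonded to the unlabelled methylene carbon, and that carbon keeps both its hydrogens.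

Now the ring bonds. C3-C2 rises to a double bond. C1-C7 rises to a double bond. C2-C1 drops to a single bond. H3 and H7 come off as `[H][H]`, and the ring product is the cyclopentadiene `[CH:7]1=[CH:1][C:2](C2OCCO2)=[CH:3]C1`: what is new in it is the pair of ring double bonds, with C3 and C7 now bearing one hydrogen each and the unlabelled carbon as the single saturated ring atom.

In this class one molecule passes through the saddle point; level, geometries and harmonic frequencies: B3LYP-D3(BJ)/def2-SVP, gas phase; both barriers count from the reactant at its lowest located minimum. Vibrations keep half a quantum each even at absolute zero: the zero-point energy; its change on the way to the saddle point goes into the barrier. 61.4 kcal/mol in electronic energy, 56.3 kcal/mol with zero-point energy: a correction of -5.1 kcal/mol. Over 159 counted reactions of the class: a median of -4.6 kcal/mol, -5.1 kcal/mol to -4.5 kcal/mol for four in five. A margin of 0.5 kcal/mol around the electronic barrier less 4.6 kcal/mol took in at least four in five of these reactions: keep it for a further reaction. For this reaction the median correction gives 56.8 kcal/mol, the computed barrier 56.3 kcal/mol: a gap of 0.5 kcal/mol, inside the margin.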